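Trifluoromethoxy member: `FC(F)(F)O[C@H:1]1[CH2:2][C:4](c2ccccc2)=[N:6]1>>FC(F)(F)O/[CH:1]=[N:6]/[C:4](c1ccccc1)=[CH2:2]`

Methoxy member: `CO[C@H:1]1[CH2:2][C:4](c2ccccc2)=[N:6]1>>CO/[CH:1]=[N:6]/[C:4](c1ccccc1)=[CH2:2]`

Read from left to right, both reactions drawn here are of one class: each is a four-electron ring opening of a 1-azetine.

Same in both the trifluoromethoxy member and the methoxy member: a ring of four atoms, C1, C2, C4 and N6, with a double bond between C4 and N6 inside the ring. C2 is a methylene carbon between C1 and C4. C4 carries a phenyl group, which the drawing leaves untouched. C1 carries one hydrogen and an oxygen-linked group, and it is a stereocentre.

The change as drawn is the same for both. C2-C1 breaks, and that opens the ring. No bond forms between atoms that were apart. C2-C4 rises to a double bond. N6-C1 rises to a double bond. C4-N6 drops to a single bond.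

The one group that differs is the group on C1: trifluoromethoxy in one member, methoxy in the other. It is attached through its oxygen directly to C1, which is an end of the bond that breaks. The three fluorines of the trifluoromethoxy member stand on the carbon beyond that oxygen, where the methoxy member has three hydrogens.

Each product is an open chain, with the phenyl as its one remaining ring: a terminal methylene at C2, the phenyl on C4, N6 inside the chain, and C1 at the other end with its hydrogen and its group. C1 is no stereocentre there.

A gap is called only where it is larger than 1.0 kcal/mol; both members' barriers are counted from the reactant at its lowest located minimum; both kinds of energy are asked on one set of geometries, optimised at B3LYP-D3(BJ)/def2-SVP, with the harmonic frequencies from there; every barrier below is computed at B3LYP-D3(BJ)/def2-SVP in the gas phase; the free energies are for 298.15 K, each molecule taken as an ideal gas at 1 atm.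

In electronic energy the barrier is 27.1 kcal/mol for the trifluoromethoxy member and 22.4 kcal/mol for the methoxy member; the methoxy member's is the lower by 4.7 kcal/mol.

In free energy one finds a barrier of 26.3 kcal/mol for the trifluoromethoxy member and of 20.9 kcal/mol for the methoxy member; the gap is 5.4 kcal/mol, and the lower barrier is the methoxy member's.

The trifluoromethoxy member's barrier moves by -0.8 kcal/mol from electronic energy to free energy, the methoxy member's by -1.5 kcal/mol; with its sign, as the methoxy member's barrier less the trifluoromethoxy member's, the gap reads -4.7 kcal/mol and then -5.4 kcal/mol: a move of 0.7 kcal/mol.

Over 399 counted pairs, made of 336 reactions of this class, the median size of a barrier's move is 1.6 kcal/mol, that of a gap's move 0.3 kcal/mol; 0.7 kcal/mol or less holds for eight of ten gaps; of the 266 pairs whose gap is called in electronic energy, the order is kept in free energy by 251, turned round by none and too close to call for 15; this pair is among those counted.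

For a further pair of this class, carry the gap over from electronic energy to free energy unchanged and allow 0.7 kcal/mol, which covers eight cases of ten; against a gap's 0.3 kcal/mol, a barrier's own median move is 1.6 kcal/mol: twice as much or more; what is counted is how the change of the kind of energy carries through a pair, not the error of the harmonic treatment.

Here the gap moves by 0.7 kcal/mol and so lies within the 0.7 kcal/mol that eight of ten keep; and the order stands: the lower barrier is the methoxy member's in electronic energy and in free energy.

How often such an estimate holds was counted on some computed cases of the class; for further cases it may hold less often.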